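The forecaster had two drawings, the product they lead to, and the list of bonds that change; it had no geometry, no energy and no orbital of the calculation. The drawings are these: partner A is `CC(C)[C:1]#[N+:3][O-:7]`, which bears C1, N3 and O7, and partner B is `C/[CH:4]=[CH:8]/Br`, which bears C4 and C8. Partner A carries an isopropyl group on C1, then the nitrogen N3 and the terminal oxygen O7. Partner B is a trans alkene with a methyl group on C4 and a bromine on C8. In the product `CC(C)[C:1]1=[N:3][O:7][C@H:8](Br)[C@H:4]1C` the C1-C4 bond forms and the O7-C8 bond forms, and a ring of five atoms results, with the methyl group and the bromine on neighbouring ring carbons.

From these drawings the forecaster reasoned that the ring would close in one pass. It reasoned that an alkene with a group on each end should react less readily than a terminal one, and that the branched group next to C1 should add to the climb. Even so, the forecaster expected a barrier of the ordinary kind for additions of this type. For the geometry, the forecaster argued that the carbon end of partner A should be the better electron acceptor and that carbon-carbon bonding would run ahead of carbon-oxygen bonding. It therefore expected a C1-C4 distance at the saddle point below the O7-C8 distance. The forecaster also thought that trading a pi bond and a dipole for two sigma bonds should release a good deal of energy, and that the saddle point should therefore come early on the way.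

Now to what the optimised structures have to say, starting with the geometry. The reacting atoms form a ring of five atoms at the saddle point, and the vibrational analysis there returns a single imaginary frequency of 422i cm-1. On the carbon-carbon side, the structure has C1-C4 measuring 2.14 Å at the transition state, which may be set beside C1-C4 measuring 1.52 Å at the product end of the path. For this distance, the blind forecast of 2.20 Å for C1-C4 at the transition state is 0.06 Å longer than the calculated value and counts as a hit. On the oxygen side, the same structure shows O7-C8 measuring 2.36 Å, and the ring in its final form has O7-C8 measuring 1.38 Å at the product end of the path. The blind forecast of 2.40 Å for O7-C8 at the transition state is 0.04 Å longer than the calculated value and counts as a hit.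

Distances tell only part of how far the bonding has come, and bond orders tell the rest. A word on definitions: by bond order is meant the Wiberg bond order in the IAO basis, by charge the IAO charge, at B3LYP-D3(BJ)/def2-SVP. Among the bonds that give way, the calculation finds a bond order of 1.59 for C4-C8 at the transition state and a bond order of 2.09 for C1-N3. For the new bonds, the two forming bonds have made 28% of their change in bond order on average. Where the saddle point lies on the way from reactants to product: the blind forecast that the transition state would be early holds: this is an early transition state.

That leaves the energies, which need a convention stated once: barriers are counted from the separated molecules; unless something else is named they are given in electronic energy, in the gas phase, at ωB97M-V/def2-TZVP//B3LYP-D3(BJ)/def2-SVP. The closing of the ring comes with a -51.7 kcal/mol reaction energy in electronic energy between the separate, relaxed molecules of the two sides at ωB97M-V/def2-TZVP//B3LYP-D3(BJ)/def2-SVP in the gas phase. To get there, the two partners have to pass a barrier of 15.2 kcal/mol in electronic energy above the separated molecules at ωB97M-V/def2-TZVP//B3LYP-D3(BJ)/def2-SVP in the gas phase. As to that height, the blind forecast of 16.0 kcal/mol for the barrier in electronic energy above the separated molecules at ωB97M-V/def2-TZVP//B3LYP-D3(BJ)/def2-SVP in the gas phase lies 0.8 kcal/mol over the calculated value and counts as a hit.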